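Question: which bonds have to be made and broken in `[CH:8]#[N+:2][CH2-:9].C/[CH:6]=[CH:1]/Sc1ccccc1>>C[C@H:6]1[CH2:9][N:2]=[CH:8][C@@H:1]1Sc1ccccc1`, and how far is the barrier of this step corrected?

The step drawn here, read from left to right, is a 1,3-dipolar cycloaddition of a nitrile ylide to an alkene.

C8-C1 and C9-C6 have to be made, and these are the two new bonds of the step. No bond has to be broken outright. C1-C6 drops to a single bond.

One reactant, `[CH:8]#[N+:2][CH2-:9]`, is a chain of three heavy atoms: C8, N2 and C9. C8 carries one hydrogen and is joined to N2 by a triple bond. N2 bears a formal positive charge and has C9 as its other neighbour, joined by a single bond. C9 is a methylene end with a formal negative charge. The two ends of this chain, C8 and C9, are the atoms that take up the new bonds, and N2 stands between them.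

The other reactant, `C/[CH:6]=[CH:1]/Sc1ccccc1`, is an alkene whose double bond is drawn trans. C6 carries a methyl group and one hydrogen. C1 carries one hydrogen and a sulfur atom, and that sulfur bears a phenyl ring. The drawn connectivity joins C8 to the sulfur-bearing carbon C1 and C9 to the methyl-bearing carbon C6.

The product, `C[C@H:6]1[CH2:9][N:2]=[CH:8][C@@H:1]1Sc1ccccc1`, contains a new five-membered ring of four carbon atoms and one nitrogen atom. The carbon-nitrogen triple bond of the reactant stands in it as a double bond, and the formal charges are gone. C1 and C6 are each drawn with a defined configuration.

Counted from the separated molecules; in this class two molecules meet at the saddle point; all at B3LYP-D3(BJ)/def2-SVP in the gas phase, the geometries and harmonic frequencies too. Zero-point energy is what a molecule's vibrations keep at absolute zero; a barrier takes in its change from starting point to saddle point. The barrier goes from 5.0 kcal/mol in electronic energy to 6.4 kcal/mol with zero-point energy: by +1.4 kcal/mol. Over 104 counted reactions of the class: a median of +1.4 kcal/mol, +1.0 kcal/mol to +1.6 kcal/mol for four in five. For a further reaction of the class: its electronic barrier plus 1.4 kcal/mol, margin 0.4 kcal/mol: enough in at least four of five counted reactions. For this reaction the sum is 6.4 kcal/mol, the computed barrier 6.4 kcal/mol: a gap of 0.0 kcal/mol, inside the margin.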